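`C[S@:10](=[O:2])[C:8](C)(C)[CH2:7]Cc1ccco1`

In the sulfoxide `C[S@@:10](=[O:2])[C:8](C)([CH3:5])CCc1ccco1`, the sulfur S10 carries the oxygen O2, a methyl group and the carbon C8. C8 in turn carries two methyl groups and a chain of two methylene carbons that ends in a furan ring. The carbons next to C8 hold the hydrogens that matter here: H5 sits on C5 of a methyl group, and H7 sits on C7, the methylene carbon of the chain that stands on C8.

Two paths leave this one structure, and each carries one hydrogen to O2. The methyl hydrogen path is drawn as `C[S@@:10](=[O:2])[C:8](C)(CCc1ccco1)[CH3:5]>>C[S:10][OH:2].C[C:8](CCc1ccco1)=[CH2:5]`. In it H5-O2 forms, H5-C5 breaks, C8-S10 breaks, O2-S10 drops to a single bond, and C5-C8 rises to a double bond. The methylene hydrogen path is drawn as `C[S@:10](=[O:2])[C:8](C)(C)[CH2:7]Cc1ccco1>>C[S:10][OH:2].C[C:8](C)=[CH:7]Cc1ccco1`. Here H7-O2 forms, H7-C7 breaks, C8-S10 breaks, O2-S10 drops to a single bond, and C7-C8 rises to a double bond. The sulfoxides drawn for the two paths are mirror images, but either enantiomer can take either path. The alkene `C=C(C)CCc1ccco1` of the first path has a terminal double bond, while the alkene `CC(C)=CCc1ccco1` of the second has three carbon substituents on its double bond. The other product on both paths is `CSO`.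

The forecaster reasoned that the shared reactant would leave only the two transition states to set the barriers apart. The forecaster reasoned that the furylmethyl group on C7 would stand gauche to a methyl group on C8 and would cost energy on the methylene hydrogen path. The forecaster expected a weaker carbon-hydrogen bond on C7 and an incipient double bond stabilised by the extra alkyl substituent there. The forecaster judged that the stabilisation of the more substituted double bond would outweigh that cost and that the methylene hydrogen path would have the lower barrier.

Unless the sentence names something else, read every energy as electronic energy at ωB97M-V/def2-TZVP on geometries from B3LYP-D3(BJ)/def2-SVP in the gas phase and every barrier as measured from the reactant at its lowest located minimum. Turning to the two barriers, the blind forecast that the methylene hydrogen path would have the lower barrier does not hold: the barrier in electronic energy above the reactant at its lowest located minimum at ωB97M-V/def2-TZVP//B3LYP-D3(BJ)/def2-SVP in the gas phase on the methylene hydrogen path, 33.9 kcal/mol, and that on the methyl hydrogen path, 34.3 kcal/mol, are about the same.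

The structures at the two saddle points come next. By bond order is meant the Wiberg bond order in the IAO basis, at B3LYP-D3(BJ)/def2-SVP. With the hydrogen coming from C5, the optimised structure has lengths of 1.30 Å for H5-O2 and 1.31 Å for H5-C5 and 2.53 Å for C8-S10 at the transition state of the methyl hydrogen path. In bond order, H5-O2 has covered 47% of the way to its product bond order, and H5-C5 has covered 49% of the way to its product bond order. At the transition state of the methyl hydrogen path, H5-C5 and H5-O2 are about equally far along.

The hydrogen on C7 gives a saddle point with lengths of 1.30 Å for H7-O2 and 1.31 Å for H7-C7 and 2.51 Å for C8-S10 at the transition state of the methylene hydrogen path. Measured the same way, H7-O2 has covered 46% of the way to its product bond order, and H7-C7 has covered 48% of the way to its product bond order. At the transition state of the methylene hydrogen path, H7-C7 and H7-O2 are about equally far along.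

Across the pair, the transition state is central in both paths. For the bond to sulfur, the two paths are about the same in the C8-S10 distance and the share of its change in bond order that C8-S10 has made, all at the transition state.

Set side by side, the barrier in electronic energy above the reactant at its lowest located minimum at ωB97M-V/def2-TZVP//B3LYP-D3(BJ)/def2-SVP in the gas phase of the methyl hydrogen path and that of the methylene hydrogen path lie 0.4 kcal/mol apart, which counts as about the same. The methylene hydrogen path and the methyl hydrogen path lie too close to name a winner. The barrier in electronic energy above the reactant at its lowest located minimum at B3LYP-D3(BJ)/def2-SVP in the gas phase on the methylene hydrogen path, 22.9 kcal/mol, and that on the methyl hydrogen path, 23.2 kcal/mol, are about the same. Last come the products: the reaction energy in electronic energy between the separate, relaxed molecules of the two sides at ωB97M-V/def2-TZVP//B3LYP-D3(BJ)/def2-SVP in the gas phase on the methylene hydrogen path, 17.1 kcal/mol, and that on the methyl hydrogen path, 17.8 kcal/mol, are about the same.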